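Put yourself in the seat of someone who sees only the structures. The forecaster thought at once of a four-centre exchange, with the amino nitrogen handed from one carbon to another inside a small ring. Here is what that person was looking at: `[H]/N=[C:4](\[NH2:5])[N:3](C)[C:6](=C)C>>C[N:3]=[C:4]=N.C=[C:6](C)[NH2:5]`.

Read the drawing with me. In the reactant `[H]/N=[C:4](\[NH2:5])[N:3](C)[C:6](=C)C`, C4 carries N5, N3 and an imino nitrogen, and N3 carries a methyl group and C6. C6 bears a methyl group and a double bond to a methylene group. On the product side there are two molecules, `C[N:3]=[C:4]=N` and `C=[C:6](C)[NH2:5]`. What has to change between the two drawings? C6-N5 forms, N3-C6 breaks, and C4-N5 breaks. The four atoms N5, C4, N3 and C6 make up the ring of the transition state.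

Now the reasoning toward a barrier. The forecaster reasoned that a cyclic array of four atoms would overlap poorly and should carry a heavy penalty. It reasoned that nothing in the molecule would offer relief, since it thought that no ring is opened. Against this, the forecaster argued that the groups would help somewhat. It thought that the lone pair on N3 could push density toward C4 as N5 leaves. It also thought that C6 could take up the nitrogen while its double bond would stay where it is. From this balance the forecaster concluded that the barrier should be high.

And the look of the transition state? The forecaster pictured all changes as parts of one motion, so it expected a central transition state. It expected both breaking bonds to be stretched to about the same degree.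

The energies are electronic energies at B3LYP-D3/TZVP in the gas phase, each side as the set optimised it, each molecule on its own: the energies and the saddle point come from the RGD1 data set, which assigned the saddle point to this reaction with a trained classifier and reports no path followed from it at a DFT level. Ours are the bond orders (Wiberg, IAO basis) and the IAO charges, at B3LYP-D3(BJ)/def2-SVP on the set's geometries.

What does the ring look like at the saddle point? The calculation gives C6-N5 at 1.64 Å and N3-C6 at 1.79 Å and C4-N5 at 1.54 Å at the transition state. Set the two breaking bonds side by side: N3-C6 at the transition state, 1.79 Å, is longer than C4-N5, 1.54 Å. The bond orders speak to the same pair: the bond order of N3-C6 at the transition state, 0.53, is smaller than that of C4-N5, 0.81. The fourth side of the ring is a bond that stays, and the calculation gives N3-C4 with a bond order of 1.34 at the transition state.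

How far has each bond come? On the new bond: C6-N5 stands at 63% of its change in bond order. On the two bonds that break: N3-C6 stands at 47% of its change in bond order, and C4-N5 stands at 22% of its change in bond order. So these bonds are stretched less equally than the forecaster expected, with N3-C6 further along than C4-N5. Over the whole set, the three forming and breaking bonds have made 44% of their change in bond order on average.

How high is the saddle point? The calculation gives a 68.5 kcal/mol barrier above the reactant. For the two sides of the reaction it gives a 16.7 kcal/mol reaction energy. For the way back you have a reverse barrier above the separate products that comes to 51.8 kcal/mol.

Now go through the items one at a time. On the position of the transition state: the blind forecast that the transition state would be central holds: this is a central transition state. On the bond between N3 and C6: the blind forecast of 1.92 Å for N3-C6 at the transition state is 0.13 Å longer than the calculated value and counts as a hit. On the bond between C4 and N5: the forecast of 1.95 Å for C4-N5 is 0.41 Å longer than the calculated value. On the height of the saddle point: the blind forecast of 52.0 kcal/mol for the barrier lies 16.5 kcal/mol under the calculated value.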